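`[CH2:5]=[NH+:1][CH2-:7].C[C:9](C)=[CH:2]C1CCC1`

The forecaster thought at once of C5 and C7 on either side of N1 in this step: `[CH2:5]=[NH+:1][CH2-:7].C[C:9](C)=[CH:2]C1CCC1>>C[C:9]1(C)[CH2:5][NH:1][CH2:7][C@@H:2]1C1CCC1`. The step drawn here, read from left to right, is a 1,3-dipolar cycloaddition of an azomethine ylide to an alkene. Partner A is `[CH2:5]=[NH+:1][CH2-:7]`, which bears N1, C5 and C7, and partner B is `C[C:9](C)=[CH:2]C1CCC1`, which bears C2 and C9.

What can be read off before any number? In the drawing N1 carries the positive charge. It stands between C5, a methylene end joined to it by a double bond, and C7, a methylene end bearing the negative charge. C9 carries two methyl groups, and C2 carries one hydrogen and the cyclobutyl ring. Two bonds form, C5-C9 and C7-C2, and the product holds a five-membered ring with N1 in it. C5-N1 drops to a single bond, and C9-C2 drops to a single bond as well.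

Which questions remain open from here? How long are the two forming bonds at the saddle point, where does that point lie along the path, and how high does it stand?

The forecaster reasoned that the two ends of the unsubstituted ylide were equivalent, and it reasoned that any difference between the new bonds had to come from the alkene. The forecaster judged that a bond to the doubly methylated carbon C9 would be costly. C5-C9 should stay noticeably long at the saddle point, while C7-C2 should be the shorter of the two. The forecaster argued that the two methyl groups would also help C9 tolerate partial positive character. The forecaster reasoned that two strong sigma bonds would be built at the cost of one pi bond and the delocalisation of the ylide. The forecaster concluded that so exothermic a step should reach its saddle point early, with both forming bonds still long. The forecaster reasoned that the alkene lacked any activating group, and it judged that this and the substitution at C9 would raise the barrier above that of a bare alkene. The forecaster assumed that counting from the complex of the two partners would already pay part of the entropy.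

Is there one saddle point to deal with, or must two be looked for? The calculation locates a structure with a single imaginary frequency of 307i cm-1, and the path runs in one stage.

How long are the forming bonds there? The optimised structure has C5-C9 measuring 2.48 Å at the transition state, and the forecast of 2.45 Å for C5-C9 turned out 0.03 Å too short, which counts as a hit. The other forming bond stands at C7-C2 measuring 2.48 Å. The forecast of 2.20 Å for C7-C2 turned out 0.28 Å too short. What are those distances to be set against? The finished ring has C5-C9 measuring 1.57 Å at the product end of the path and C7-C2 measuring 1.54 Å.

How much bond exists at such distances? The bond orders are of Wiberg's kind, in the IAO basis and the charges are IAO charges, at B3LYP-D3(BJ)/def2-SVP. The saddle point holds C5-C9 with a bond order of 0.24 at the transition state and C7-C2 with a bond order of 0.24. On that scale, the two forming bonds have made 25% of their change in bond order on average, with a synchronicity of 1.00 at the transition state. Along the path C5-C9 and C7-C2 change together. Does the motion across the saddle point treat the two alike? C5-C9 makes up 54% of the stretching of the two forming bonds in the imaginary mode, and C7-C2 makes up 46% of the stretching of the two forming bonds in the imaginary mode.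

What of the bonds already present among the reacting atoms? There the saddle point has C9-C2 with a bond order of 1.61 at the transition state, C5-N1 with a bond order of 1.34 and N1-C7 with a bond order of 1.34. Where on the path does that put the saddle point? The blind forecast that the transition state would be early holds: the saddle point is early.

Does charge move between the partners on the way up? Partner A has given up 0.11 e of charge at the transition state, and partner B has taken up 0.11 e of charge at the transition state. Which frontier orbitals have to be looked at? The calculation places the HOMO of partner A at -4.3 eV at B3LYP-D3(BJ)/def2-SVP and the LUMO of partner B at 0.5 eV at B3LYP-D3(BJ)/def2-SVP. The gap from the HOMO of partner A to the LUMO of partner B at B3LYP-D3(BJ)/def2-SVP, 4.8 eV, is smaller than the gap from the HOMO of partner B to the LUMO of partner A at B3LYP-D3(BJ)/def2-SVP, 6.4 eV.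

Only now do energies come in. Unless something else is named, an energy here is a free energy (low modes after Grimme, 1 atm) at ωB97M-V/def2-TZVP on geometries from B3LYP-D3(BJ)/def2-SVP in the gas phase and a barrier is counted from the complex of the two partners. What does bending the partners cost? The electronic distortion energy of partner A at B3LYP-D3(BJ)/def2-SVP in the gas phase, 6.2 kcal/mol, and that of partner B, 6.9 kcal/mol, are about the same. What does the contact between them pay back? Against that cost stands an electronic interaction energy of -12.5 kcal/mol between the two distorted partners at the transition state at B3LYP-D3(BJ)/def2-SVP in the gas phase. What does the whole step give? It comes to a reaction energy of -54.7 kcal/mol in free energy (low modes after Grimme, 1 atm) between the minima at the two ends of the path at ωB97M-V/def2-TZVP//B3LYP-D3(BJ)/def2-SVP in the gas phase.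

And how high is the pass itself? The climb comes to a 12.5 kcal/mol barrier in free energy (low modes after Grimme, 1 atm) above the complex of the two partners at ωB97M-V/def2-TZVP//B3LYP-D3(BJ)/def2-SVP in the gas phase. The blind forecast of 19.0 kcal/mol for the barrier in free energy (low modes after Grimme, 1 atm) above the complex of the two partners at ωB97M-V/def2-TZVP//B3LYP-D3(BJ)/def2-SVP in the gas phase turned out 6.5 kcal/mol too high.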